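What barrier does the step `C1(N(Cc2cccs2)C(=O)C[NH+:6](C1)[C@@:10](OC(C)(C)C)([O-:11])Oc1ccccc1)=O.c1cc[nH:5][c:7](c1)=[O:4]>>C(c1cccs1)N1C(C[N:6](CC1=O)[C@@:10](Oc1ccccc1)(OC(C)(C)C)[OH:11])=O.c1cc[n:5][c:7]([OH:4])c1` have, and how long are the bonds to H6 and H5 at its transition state?

The forecaster reasoned from the charges: in the gas phase the charge-separated adduct should be very poorly stabilised. It judged O11 to be a strongly basic alkoxide and N6 a very acidic ammonium. The forecaster reasoned that the three oxygens on C10 and the carbonyl groups of the ring would raise that acidity. Neutralising the two adjacent charges should release far more energy than moving the pyridone to its hydroxy tautomer would cost. The forecaster expected the reactants to be held by two short, strong contacts with H5 pulled toward O11 and H6 pulled toward O4. The heavy atoms should need little reorganisation. The forecaster concluded that the barrier would mainly reflect proton motion on a shallow surface. The forecaster reasoned that the strong release of energy would argue for an early transition state. The forecaster thought that O11 would stretch N5-H5 strongly in the reactants. It pictured H5 roughly shared between N5 and O11 in the transition state and slightly closer to N5. That would leave N5-H5 well stretched from its normal length and O11-H5 well short of a normal weak contact.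

What happens here is a proton relay via 2-pyridone which converts a zwitterionic tetrahedral adduct into the neutral form. In the substrate as drawn, N6 bears H6 and a positive charge, and O11 on C10 bears a negative charge. The pyridone carries H5 on N5 and O4 on C7. O11-H5 and H6-O4 form, while N6-H6 and N5-H5 break.

A neural network potential named OrbMol v2 produced both energies and geometries. Numbers mean gas-phase electronic energy, counted from the minimum at the start of the path; at the reactant end the molecules form a single complex. For the whole step, the computed figure is a reaction energy of -3.2 kcal/mol, from one end of the path to the other, where the products lie together as one complex. How high is the saddle point? The calculation puts it at a barrier of 4.8 kcal/mol. The blind guess of 2.5 kcal/mol for the barrier lies 2.3 kcal/mol under the calculated value. The barrier counts from a single conformer and arrangement of the partners, and a lower one may exist.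

Now the geometry. The reactant structure has an N6-H6 length of 1.05 Å at the reactant end and N5-H5 at 1.04 Å at the reactant end of the path. The product structure has H6-O4 measuring 1.00 Å at the path's end and O11-H5 at 1.00 Å at the path's end. Around H6, the saddle point shows N6-H6 at 1.32 Å at the saddle and H6-O4 at 1.18 Å in the transition structure. The Wiberg bond orders were computed with GFN2-xTB. Those two bonds carry a bond order of 0.39 for N6-H6 in the transition state and a bond order of 0.48 for H6-O4. The two heavy-atom bonds at the same saddle point show a bond order of 1.20 for C10-O11 and a bond order of 1.32 for O4-C7.

The bonds to H5 remain. Their orders are a bond order of 0.62 for N5-H5 and a bond order of 0.26 for O11-H5. On the N5 side the computed structure shows N5-H5 of length 1.14 Å at the saddle. The forecast of 1.22 Å for N5-H5 is 0.08 Å longer than the calculated value. On the O11 side it has an O11-H5 distance of 1.38 Å in the transition structure. The forecast of 1.30 Å for O11-H5 is 0.08 Å shorter than the calculated value. The potential imitates ωB97M-V in def2-TZVPD. The energy of the saddle point was lowered by three tenths of a kcal/mol, to agree with DFT on similar steps. Electronic energies include no zero-point energy, while a hydrogen moves in this step.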